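Start with the drawing: `C/[N+:9]([O-:6])=[CH:8]/c1cccc(Cl)c1.c1coc([C:5]#[CH:4])c1>>C[N:9]1[O:6][CH:4]=[C:5](c2ccco2)[C@@H:8]1c1cccc(Cl)c1`. On the left, N9 carries a methyl group and O6, with a formal positive charge on N9 and a formal negative charge on O6. C8, double-bonded to N9, carries one hydrogen and a phenyl ring with a chlorine in the meta position. In the other molecule, C4 is the end of the triple bond and carries one hydrogen, while C5 carries a furan ring. Which atoms meet? Two bonds form: C8-C5 and O6-C4. What else changes in the drawing? C5-C4 is triple on the left and double on the right, and C8-N9 is double on the left and single on the right. The product holds a ring of five atoms: N9, O6, C4, C5 and C8.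

As drawn, from left to right, this step is a 1,3-dipolar cycloaddition of a nitrone to an alkyne.

How high should the climb be? The forecaster reasoned that an alkyne would be a poorer partner than an alkene. It reasoned that the transition state would lose the conjugation of the nitrone with its aryl ring and of the alkyne with its furan, and that this would add to the barrier. And the product side? The forecaster expected a negative reaction energy, with two pi bonds traded for two new sigma bonds. It mistakenly thought that a triple bond going to a double bond would release less than a double bond going to a single bond, whereas addition to an alkyne generally releases more than addition to an alkene.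

Now you need a convention before any energy. The setting, unless another is named: electronic energy, ωB97M-V/def2-TZVP//B3LYP-D3(BJ)/def2-SVP, the gas phase, with a barrier measured from the separated molecules.

So how high is the saddle point? The calculation arrives at an 11.9 kcal/mol barrier above the separated molecules, in electronic energy at ωB97M-V/def2-TZVP//B3LYP-D3(BJ)/def2-SVP in the gas phase. The blind forecast of 15.5 kcal/mol for the barrier in electronic energy above the separated molecules at ωB97M-V/def2-TZVP//B3LYP-D3(BJ)/def2-SVP in the gas phase came out 3.6 kcal/mol too high.

Now keep the same geometries and vary the level: what happens to that number? The barrier in electronic energy above the separated molecules in the gas phase, always with the saddle point and the minima on both sides as optimised at B3LYP-D3(BJ)/def2-SVP, comes to 7.5 kcal/mol at B3LYP-D3(BJ)/def2-SVP, 16.8 kcal/mol at B3LYP/6-31G(d), 6.3 kcal/mol at PBE0-D3(BJ)/def2-SVP and 11.9 kcal/mol at ωB97M-V/def2-TZVP. Take the level of the geometries as your reference. In electronic energy in the gas phase, the change from B3LYP-D3(BJ)/def2-SVP to B3LYP/6-31G(d)//B3LYP-D3(BJ)/def2-SVP raises the barrier, counted from the separated molecules, by 9.3 kcal/mol. On the other side, in electronic energy in the gas phase, the change from B3LYP-D3(BJ)/def2-SVP to PBE0-D3(BJ)/def2-SVP//B3LYP-D3(BJ)/def2-SVP lowers the barrier, counted from the separated molecules, by 1.2 kcal/mol.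

Where does the step lead? The path ends with a reaction energy of -40.4 kcal/mol between the minima at the two ends of the path, in electronic energy at ωB97M-V/def2-TZVP//B3LYP-D3(BJ)/def2-SVP in the gas phase. The same path also shows a reaction energy of -35.7 kcal/mol between the minima at the two ends of the path, in electronic energy at B3LYP-D3(BJ)/def2-SVP in the gas phase. The balance comes to a reaction energy of -49.8 kcal/mol between the separate, relaxed molecules of the two sides, in electronic energy at ωB97M-V/def2-TZVP//B3LYP-D3(BJ)/def2-SVP in the gas phase. The blind forecast of -34.0 kcal/mol for the reaction energy in electronic energy between the separate, relaxed molecules of the two sides at ωB97M-V/def2-TZVP//B3LYP-D3(BJ)/def2-SVP in the gas phase came out 15.8 kcal/mol too high.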